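Bonds to make and break in `CCC[C:1](/[CH:2]=[C:6](/C)[O:4][C:7](C)=O)=[N:3]\C>>CCC/[C:1](=[CH:2]/[C:6](C)=[O:4])[N:3](C)[C:7](C)=O`: N3-C7 forms, O4-C7 breaks. The step drawn here, read from left to right, is a 1,5-shift of an acyl group from oxygen to nitrogen. The reactant `CCC[C:1](/[CH:2]=[C:6](/C)[O:4][C:7](C)=O)=[N:3]\C` is an open chain with no ring anywhere in the drawing. C7 is the carbonyl carbon of an acetyl group, bearing a methyl group and a carbonyl oxygen, and O4 holds it as an enol ester. O4 is bonded to C6, which also bears a methyl group and is double-bonded to C2. C2 carries one hydrogen and links C6 to C1. C1 bears a propyl chain and is double-bonded to N3, an imine nitrogen with a methyl group on it. N3 and O4 are the two ends of the chain N3, C1, C2, C6, O4. Along that chain C1-C2 rises to a double bond and C6-O4 rises to a double bond, while N3-C1 drops to a single bond and C2-C6 drops to a single bond. New in `CCC/[C:1](=[CH:2]/[C:6](C)=[O:4])[N:3](C)[C:7](C)=O`: N3 now bears the acetyl group and is an amide nitrogen on C1, and O4 is the ketone oxygen of C6.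

Electronic energies in the gas phase, barriers from the reactant at its lowest located minimum; both levels on geometries from B3LYP-D3(BJ)/def2-SVP. This step's barrier is 7.7 kcal/mol at M06-2X/def2-TZVP and 7.3 kcal/mol at ωB97M-V/def2-TZVP: it moves by -0.4 kcal/mol. Its class, 146 steps computed alike, has a median of -0.9 kcal/mol for that change, with eight of ten from -1.8 kcal/mol to -0.5 kcal/mol: this step lies over the upper end of that span. For a next step computed alike expect the barrier at ωB97M-V/def2-TZVP within 0.9 kcal/mol of its barrier at M06-2X/def2-TZVP plus the class's median: of the steps counted, eight of ten or more bear that out. If nothing is added, this step's barrier at M06-2X/def2-TZVP is 0.4 kcal/mol off the one at ωB97M-V/def2-TZVP; adding the median gives 6.8 kcal/mol and leaves 0.5 kcal/mol: within the allowance; here the barrier at M06-2X/def2-TZVP taken as it is lies nearer than the sum; that allowance is the span's longer side from the median: a step can lie beyond the end nearer the median and within the allowance. This step belongs to the 146 steps counted.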